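Before anything else I look at what is attached to the atoms that will react, and in `[CH:7]#[N+:2][CH2-:8].Fc1cccc([C:9]#[CH:5])c1>>Fc1cccc([C:9]2=[CH:5][CH2:8][N:2]=[CH:7]2)c1` that is quickly done. The small partner, `[CH:7]#[N+:2][CH2-:8]`, is a chain of three heavy atoms with nothing on it beyond hydrogen. C7 carries one hydrogen and is triply bonded to N2. N2 carries the formal positive charge and no hydrogen. C8 is a methylene end with two hydrogens and the formal negative charge, and it is singly bonded to N2. The other partner, `Fc1cccc([C:9]#[CH:5])c1`, is a terminal alkyne on a benzene ring. C5 is the terminal carbon and carries one hydrogen. C9 carries no hydrogen and is bonded straight to the ring, so an aryl group stands directly on a reacting atom. The fluorine is on that ring, meta to the carbon that holds the alkyne, and is bonded to no reacting atom.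

The step drawn here, read from left to right, is a 1,3-dipolar cycloaddition of a nitrile ylide to an alkyne.

Reading the labels across the arrow gives the new connections. Two bonds form. C7-C9 joins the hydrogen-bearing end of the ylide to the aryl-bearing alkyne carbon, and C8-C5 joins the methylene end to the terminal alkyne carbon. So both ends of the chain C7, N2, C8 get tied to the two alkyne carbons, and no bond is drawn as breaking. C9-C5 is drawn as a triple bond in the alkyne and as a double bond in the product. The bond between N2 and C7 is likewise drawn triple on the left and double on the right. The formal charges on N2 and C8 are gone from the drawing of the product.

The product, `Fc1cccc([C:9]2=[CH:5][CH2:8][N:2]=[CH:7]2)c1`, holds a five-membered ring. Going round it by the labels, the atoms run C9, C5, C8, N2, C7 and back to C9. C9 still carries the fluorinated aryl group, C5 its one hydrogen, C8 its two hydrogens and C7 its one hydrogen. In this drawing the aryl-bearing carbon C9 stands next to C7, and the hydrogen-bearing carbon C5 stands next to the methylene carbon C8.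

At B3LYP-D3(BJ)/def2-SVP in the gas phase: electronic energies, counted from the complex of the two partners; a bond's progress is the share made of its change in Wiberg bond order between the path's two ends. The barrier comes to 11.6 kcal/mol, the reaction energy to -87.1 kcal/mol. The saddle point in numbers: C7-C9 2.53 Å (bond order 0.17) and C8-C5 2.38 Å (bond order 0.24). On the mean the two forming bonds have come 20% of their way at the saddle point; the 207 steps of its class computed alike show a median of 19%, eight of ten between 16% and 20%: this step lies at the upper edge of that span, within a point of its end. These steps split at their median reaction energy, -86.8 kcal/mol: the more downhill half has its saddle points at a median of 18%, the other half at 19%: within a point of each other: in this class the two halves do not part; this step is of the more downhill half. From class to class: of the 167 classes computed alike, the third whose median reaction energies are the most downhill (-107.9 kcal/mol to -35.0 kcal/mol) has its classes' saddle points at a median of 26%, the middle third 39%, the third at the uphill end (-7.8 kcal/mol to +38.4 kcal/mol) 51%; this step's class, at -86.8 kcal/mol, is of the first third; for related steps textbooks know this direction, the more downhill the earlier the saddle point, as the Hammond postulate. Within 3 points of the median of this step's class: there lie eight of ten or more of its steps, and so much a next step of the class has to allow for.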